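`Fc1c(F)c(F)c([C:9]([O:4][CH2:2][CH:7]=[CH2:3])=[CH2:8])c(F)c1F`

Let us start at the board with what hangs on the reacting atoms. C9 carries the pentafluorophenyl ring, O4 and, through a double bond, the methylene end C8. O4 in turn carries the allyl chain, so C2 is the methylene next to oxygen, C7 is the inner alkene carbon and C3 is the methylene end of that chain. Here is the step as drawn: `Fc1c(F)c(F)c([C:9]([O:4][CH2:2][CH:7]=[CH2:3])=[CH2:8])c(F)c1F>>Fc1c(F)c(F)c([C:9](=[O:4])[CH2:8][CH2:3][CH:7]=[CH2:2])c(F)c1F`. As drawn, from left to right, this step is a Claisen-type [3,3]-sigmatropic rearrangement of an allyl vinyl or allyl aryl ether, sulfide or amine.

We read the changes off the drawing: C8-C3 forms and O4-C2 breaks. C9-O4 rises to a double bond and C8-C9 drops to a single bond, while C2-C7 rises to a double bond and C7-C3 drops to a single bond. The reacting atoms C8, C9, O4, C2, C7 and C3 form a ring of six atoms at the transition state, and its shape is a boat.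

What would we look for from the structures alone? The boat should pay for eclipsing along the forming framework and for a less staggered alignment of the two pi systems. The forecaster reasoned that this cost would show in the barrier. The forecaster reasoned that the pentafluorophenyl group would stabilise the developing carbonyl character at C9 and O4 and would trim the barrier. The forecaster argued that the carbon-oxygen bond would be weaker and more polar than the new carbon-carbon bond, so O4-C2 should loosen first. The forecaster reasoned that the step from enol ether to conjugated ketone would release energy, and it judged the transition state central. The forecaster expected a single saddle with no intermediate, and it concluded that the path would run in one stage.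

Now we walk the path, and our conventions come along. The bond orders are of Wiberg's kind, in the IAO basis and the charges are IAO charges. Energies are given in electronic energy at B3LYP-D3(BJ)/def2-SVP in the gas phase and a barrier is counted from the minimum at the reactant end of the path, unless something else is named. We begin with C8-C3 and O4-C2: at 4% of the stretch of the path in which the bonds change, the electronic energy at B3LYP-D3(BJ)/def2-SVP in the gas phase is 14.2 kcal/mol above the minimum at the reactant end of the path, with C8-C3 at 2.72 Å (bond order 0.04), O4-C2 at 1.51 Å (0.85).

Where does the transition state lie? The transition state lies at 41% of the stretch of the path in which the bonds change. The blind forecast that the transition state would be central holds: the two forming and breaking bonds have made 43% of their change in bond order at the transition state, on average: by that measure (under 40% early, over 60% late) it is central; where it lies on the way, in per cent of the stretch, is another measure.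

How high is the transition state? The calculation finds a 33.9 kcal/mol barrier above the minimum at the reactant end of the path, in electronic energy at ωB97M-V/def2-TZVP//B3LYP-D3(BJ)/def2-SVP in the gas phase. Along the path itself we have a 27.4 kcal/mol barrier above the minimum at the reactant end of the path, in electronic energy at B3LYP-D3(BJ)/def2-SVP in the gas phase. The blind forecast of 31.0 kcal/mol for the barrier in electronic energy above the minimum at the reactant end of the path at B3LYP-D3(BJ)/def2-SVP in the gas phase came out 3.6 kcal/mol too high.

Do O4-C2 and C8-C3 change together, or one after the other? The blind forecast that O4-C2 would change before C8-C3 along the path holds: along the path O4-C2 changes before C8-C3. O4-C2 has made half of its change by 36% of the stretch of the path in which the bonds change, and C8-C3 has made half of its change by 56% of that stretch. The blind forecast that the path would run in one stage holds: the path runs in one stage.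

We look again at C8-C3 and O4-C2: at 73% of the stretch of the path in which the bonds change, the electronic energy at B3LYP-D3(BJ)/def2-SVP in the gas phase is 15.3 kcal/mol above the minimum at the reactant end of the path, with C8-C3 at 1.99 Å (bond order 0.72), O4-C2 at 2.26 Å (0.10). The point at 73% of that stretch is not the path's end: its energy stands 34.8 kcal/mol above the minimum at the product end of the path. The calculation gives a reaction energy that comes to -19.5 kcal/mol between the minima at the two ends of the path, in electronic energy at B3LYP-D3(BJ)/def2-SVP in the gas phase.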